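At the reactant end of the path the two partners are bonded as on the left of the reaction: `C[CH:9]=[N+:1]=[N-:2].COc1ccc(C[C:4]#[CH:8])cc1>>COc1ccc(C[C:4]2=[CH:8][C@H:9](C)[N:1]=[N:2]2)cc1`. On the left, C9 carries a methyl group and a hydrogen and is doubly bonded to N1, which bears a formal positive charge. N1 is doubly bonded to N2, which bears a formal negative charge. In the other molecule, C8 is the terminal carbon with its hydrogen, triply bonded to C4, and C4 carries a methylene group that leads to a benzene ring with a methoxy group in the para position.

On the right, C9 is bonded to C8 and N2 to C4, so a ring of five atoms closes: C9, N1, N2, C4 and C8. Two bonds form, C9-C8 and N2-C4. C9-N1 drops to a single bond, and C8-C4 is drawn double in the ring. C9 keeps its methyl group and its hydrogen and is a stereocentre on the right. The methylene group, the benzene ring and the methoxy group are drawn alike on both sides.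

As drawn, from left to right, this step is a 1,3-dipolar cycloaddition of a diazo compound to an alkyne.

The bonds to watch are C9-C8 and N2-C4, between atoms that are unbonded on the left. For the numbers that now come, unless something else is named, an energy here is an electronic energy at B3LYP-D3(BJ)/def2-SVP in the gas phase and a barrier is counted from the complex of the two partners. By bond order is meant the Wiberg bond order in the IAO basis.

How far apart are C9 and C8, and N2 and C4, on the reactant side of the path? In the calculation, 3% of the way along the stretch of the path in which the bonds change, the electronic energy at B3LYP-D3(BJ)/def2-SVP in the gas phase lies 9.1 kcal/mol above the complex of the two partners; C9-C8 measures 2.59 Å (bond order 0.07), N2-C4 measures 2.63 Å (0.05).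

Where does the transition state lie? On the computed path, the transition state lies at 29% of the stretch of the path in which the bonds change.

How high is it? The calculation gives a 15.3 kcal/mol barrier at B3LYP-D3(BJ)/def2-SVP in the gas phase, in electronic energy, above the complex of the two partners. Beside it stands a 17.2 kcal/mol barrier at ωB97M-V/def2-TZVP//B3LYP-D3(BJ)/def2-SVP in the gas phase, in electronic energy, above the complex of the two partners.

How far have the two forming bonds come at the transition state? In the optimised structure, the two forming bonds have made 25% of their change in bond order at the transition state, on average: by that measure (under 40% early, over 60% late) it is early; where it lies on the way, in per cent of the stretch, is another measure. Along the path the bonds change in one stage.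

The atoms to watch are still C9, C8, N2 and C4. What do C9-C8 and N2-C4 look like on the product side of the transition state? On the computed path, 75% of the way along the stretch of the path in which the bonds change, the electronic energy at B3LYP-D3(BJ)/def2-SVP in the gas phase lies 20.8 kcal/mol below the complex of the two partners; C9-C8 measures 1.65 Å (bond order 0.92), N2-C4 measures 1.91 Å (0.74).

The point at 75% of that stretch is not the path's end: its energy stands 33.2 kcal/mol above the minimum at the product end of the path. In the calculation, the step has a -54.0 kcal/mol reaction energy at B3LYP-D3(BJ)/def2-SVP in the gas phase, in electronic energy, between the minima at the two ends of the path.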